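Groups around the reacting atoms in `C/[N:9]=[C:3](\c1ccc(C#N)cc1)[O:2][c:7]1ccccc1>>C[N:9]([C:3](c1ccc(C#N)cc1)=[O:2])[c:7]1ccccc1`: N9 carries a methyl group and is drawn double-bonded to C3. C3 bears a phenyl ring with a cyano group in the para position, and it holds O2. O2 in turn links C3 to C7, a carbon of an unsubstituted phenyl ring. On the right, N9 holds the methyl group, C3 and C7, while C3 holds the cyano-bearing ring and O2. So the unsubstituted phenyl ring has gone from oxygen to nitrogen: C7-N9 forms and C7-O2 breaks in the same step. C3-N9 drops to a single bond, and O2-C3 rises to a double bond. The step drawn here, read from left to right, is a Chapman rearrangement.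

The saddle point and the minima on both sides were optimised at B3LYP-D3(BJ)/def2-SVP, and every other level here is a single point on those geometries. Still open: how high is the barrier for this shift of the ring at that level? What does each other level do to that number? And what reaction energy comes out at each of them? What follows is electronic energy at B3LYP-D3(BJ)/def2-SVP in the gas phase wherever nothing else is named, with each barrier counted from the reactant at its lowest located minimum.

Shifts go first, one level at a time, starting with the same basis set. Here, set against B3LYP-D3(BJ)/def2-SVP, B3LYP/def2-SVP//B3LYP-D3(BJ)/def2-SVP moves the barrier, counted from the reactant at its lowest located minimum, by 0.2 kcal/mol, which counts as about the same, both in electronic energy in the gas phase. The second level on that basis set comes next, and set against B3LYP-D3(BJ)/def2-SVP, ωB97X-D/def2-SVP//B3LYP-D3(BJ)/def2-SVP raises the barrier, counted from the reactant at its lowest located minimum, by 1.1 kcal/mol, both in electronic energy in the gas phase. Then the same method name appears with a different basis set, and set against B3LYP-D3(BJ)/def2-SVP, ωB97X-D/6-311+G(d,p)//B3LYP-D3(BJ)/def2-SVP moves the barrier, counted from the reactant at its lowest located minimum, by 0.8 kcal/mol, which counts as about the same, both in electronic energy in the gas phase. Two levels remain, each with a basis set of its own. On the first of them, set against B3LYP-D3(BJ)/def2-SVP, PBE0-D3(BJ)/def2-TZVP//B3LYP-D3(BJ)/def2-SVP lowers the barrier, counted from the reactant at its lowest located minimum, by 1.4 kcal/mol, both in electronic energy in the gas phase. On the second, set against B3LYP-D3(BJ)/def2-SVP, M06-2X/6-31G(d)//B3LYP-D3(BJ)/def2-SVP raises the barrier, counted from the reactant at its lowest located minimum, by 4.1 kcal/mol, both in electronic energy in the gas phase.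

Now the barriers themselves, in that same order, beginning with the geometry's own level. The shift of the ring has a barrier in electronic energy above the reactant at its lowest located minimum at B3LYP-D3(BJ)/def2-SVP in the gas phase that comes to 40.5 kcal/mol. Next comes a barrier in electronic energy above the reactant at its lowest located minimum at B3LYP/def2-SVP//B3LYP-D3(BJ)/def2-SVP in the gas phase that comes to 40.3 kcal/mol. Then there is a barrier in electronic energy above the reactant at its lowest located minimum at ωB97X-D/def2-SVP//B3LYP-D3(BJ)/def2-SVP in the gas phase that comes to 41.6 kcal/mol. The step also has a barrier in electronic energy above the reactant at its lowest located minimum at ωB97X-D/6-311+G(d,p)//B3LYP-D3(BJ)/def2-SVP in the gas phase that comes to 41.3 kcal/mol. Further on stands a barrier in electronic energy above the reactant at its lowest located minimum at PBE0-D3(BJ)/def2-TZVP//B3LYP-D3(BJ)/def2-SVP in the gas phase that comes to 39.1 kcal/mol. The series closes with a barrier in electronic energy above the reactant at its lowest located minimum at M06-2X/6-31G(d)//B3LYP-D3(BJ)/def2-SVP in the gas phase that comes to 44.6 kcal/mol.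

Now the reaction energies, again in that order. The series opens with a reaction energy of -22.6 kcal/mol in electronic energy between the separate, relaxed molecules of the two sides at B3LYP-D3(BJ)/def2-SVP in the gas phase. Next comes a reaction energy of -19.3 kcal/mol in electronic energy between the separate, relaxed molecules of the two sides at B3LYP/def2-SVP//B3LYP-D3(BJ)/def2-SVP in the gas phase. Then there is a reaction energy of -23.9 kcal/mol in electronic energy between the separate, relaxed molecules of the two sides at ωB97X-D/def2-SVP//B3LYP-D3(BJ)/def2-SVP in the gas phase. The step also has a reaction energy of -23.3 kcal/mol in electronic energy between the separate, relaxed molecules of the two sides at ωB97X-D/6-311+G(d,p)//B3LYP-D3(BJ)/def2-SVP in the gas phase. Further on stands a reaction energy of -21.9 kcal/mol in electronic energy between the separate, relaxed molecules of the two sides at PBE0-D3(BJ)/def2-TZVP//B3LYP-D3(BJ)/def2-SVP in the gas phase. The series closes with a reaction energy of -19.6 kcal/mol in electronic energy between the separate, relaxed molecules of the two sides at M06-2X/6-31G(d)//B3LYP-D3(BJ)/def2-SVP in the gas phase.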